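`Fc1ccccc1[C:3]#[N+:9][S-:6].CS[CH:8]=[CH2:1]>>CS[C@@H:8]1[C:3](c2ccccc2F)=[N:9][S:6][CH2:1]1`

`FC(F)[C:3]#[N+:9][S-:6].CS[CH:8]=[CH2:1]>>CS[C@@H:8]1[C:3](C(F)F)=[N:9][S:6][CH2:1]1`

As drawn, from left to right, either reaction is a 1,3-dipolar cycloaddition of a nitrile sulfide to an alkene.

The single change sits on C3: the 2-fluorophenyl member has a benzene ring there, with fluorine on the ring carbon next to the one bonded to C3, and the difluoromethyl member has one carbon bearing two fluorines and a hydrogen. C3 is an atom that gains a bond, and the varied group stands directly on it. The rest of the drawing is shared. The nitrile sulfide is a three-atom chain: C3 triple-bonded to N9, N9 carrying a formal positive charge, S6 a formal negative one. Its partner in both reactions is methyl vinyl sulfide, an alkene with C8 bearing the methylthio group and C1 as the bare methylene end. Two bonds form: C3-C8 and S6-C1. No bond is drawn as breaking outright. C8-C1 drops to a single bond, and C3-N9 is drawn triple on the left and double on the right. Each product is a neutral five-membered ring made of C3, N9, S6, C1 and C8, with sulfur and nitrogen bonded to each other. C8 is a stereocentre carrying the methylthio group and one hydrogen. C3 keeps the varied group and has its double bond to N9.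

A barrier means, for both members, the height above the separated molecules; the geometries come from B3LYP-D3(BJ)/def2-SVP for both levels; no lower barrier is named where the two lie within 1.0 kcal/mol; all barriers here are electronic energies in the gas phase. At B3LYP-D3(BJ)/def2-SVP, the 2-fluorophenyl member has a barrier of 6.1 kcal/mol and the difluoromethyl member one of 2.1 kcal/mol; the gap is 4.0 kcal/mol, and the lower barrier is the difluoromethyl member's. For the 2-fluorophenyl member the barrier at B3LYP-D3(BJ)/def2-TZVP is 9.6 kcal/mol, for the difluoromethyl member it is 5.9 kcal/mol; the difluoromethyl member's is the lower by 3.7 kcal/mol. The barriers move by +3.5 kcal/mol for the 2-fluorophenyl member and by +3.8 kcal/mol for the difluoromethyl member between B3LYP-D3(BJ)/def2-SVP and B3LYP-D3(BJ)/def2-TZVP; the gap between the two, counted as the difluoromethyl member's barrier less the 2-fluorophenyl member's, changes from -4.0 kcal/mol to -3.7 kcal/mol, by 0.3 kcal/mol. Among 522 counted pairs that 364 reactions of the class form, by size, the median move is 2.7 kcal/mol for a barrier and 0.4 kcal/mol for a gap, and eight gaps of ten move by 0.8 kcal/mol or less; counted over the 284 pairs whose gap is called at B3LYP-D3(BJ)/def2-SVP: the same order at B3LYP-D3(BJ)/def2-TZVP in 254, the other order in none, too close to call in 30; this pair is one of those counted. Turning to a further pair of the class, the gap at B3LYP-D3(BJ)/def2-TZVP is usually found within 0.8 kcal/mol of the gap at B3LYP-D3(BJ)/def2-SVP; the barriers themselves move at least twice as far: 2.7 kcal/mol in the median against 0.4 kcal/mol; what is counted is how the change of level carries through a pair, not the error of either level. This pair's own move of the gap, 0.3 kcal/mol, lies within the 0.8 kcal/mol of eight in ten; the pair's order holds: the difluoromethyl member has the lower barrier at B3LYP-D3(BJ)/def2-SVP and at B3LYP-D3(BJ)/def2-TZVP.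

How often such an estimate holds was counted on some computed cases of the class; for further cases it may hold less often.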